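In the reactant `C[C:5]#[C:2][CH2:3][O:9][S@:8](=O)CC#N` a methyl group sits on C5, one carbon of the alkyne, and the other alkyne carbon, C2, is bonded to the methylene carbon C3. C3 carries O9, and O9 is bonded to S8, which also bears an oxo oxygen and a cyanomethyl group. The cyano group stands one carbon away from sulfur, outside the chain of C5, C2, C3, O9 and S8. The step as drawn is `C[C:5]#[C:2][CH2:3][O:9][S@:8](=O)CC#N>>C[C:5](=[C:2]=[CH2:3])[S:8](=O)(CC#N)=[O:9]`. As drawn, from left to right, this step is a [2,3] rearrangement of a propargyl sulfinate to an allenyl sulfone. Reading the two sides against each other, C5-S8 forms and C3-O9 breaks. C2-C3 rises to a double bond, and O9-S8 rises to a double bond as well. C5-C2 is drawn triple on the left and double on the right. In the product S8 bears two oxygens, the cyanomethyl group and C5, while C5 keeps its methyl group and C3 is a methylene end.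

The saddle point and the minima on both sides were optimised at B3LYP-D3(BJ)/def2-SVP in gas phase, and at that saddle point the reacting atoms form a ring of five atoms. Every other level here is a single point on those geometries. How high is the barrier at the level of the geometries? What does each single point give for the barrier and for the reaction energy, and how far does each barrier stand from the first value?

Unless something else is named, an energy here is an electronic energy at B3LYP-D3(BJ)/def2-SVP in the gas phase and a barrier is counted from the reactant at its lowest located minimum. The reactant has to cross a 35.6 kcal/mol barrier at B3LYP-D3(BJ)/def2-SVP in the gas phase, in electronic energy, above the reactant at its lowest located minimum. The step carries a reaction energy of 2.1 kcal/mol at B3LYP-D3(BJ)/def2-SVP in the gas phase, in electronic energy, between the reactant and the product, each at its lowest located minimum. Next comes a 33.1 kcal/mol barrier at B3LYP/6-31G(d)//B3LYP-D3(BJ)/def2-SVP in the gas phase, in electronic energy, above the reactant at its lowest located minimum. That single point also yields a reaction energy of -0.7 kcal/mol at B3LYP/6-31G(d)//B3LYP-D3(BJ)/def2-SVP in the gas phase, in electronic energy, between the reactant and the product, each at its lowest located minimum. Set against the geometries' own level, from B3LYP-D3(BJ)/def2-SVP to B3LYP/6-31G(d)//B3LYP-D3(BJ)/def2-SVP the barrier, counted from the reactant at its lowest located minimum, falls by 2.5 kcal/mol; both barriers are in electronic energy in the gas phase. The remaining single point gives a 37.7 kcal/mol barrier at ωB97X-D/6-311+G(d,p)//B3LYP-D3(BJ)/def2-SVP in the gas phase, in electronic energy, above the reactant at its lowest located minimum. For the two ends of the step it yields a reaction energy of -1.8 kcal/mol at ωB97X-D/6-311+G(d,p)//B3LYP-D3(BJ)/def2-SVP in the gas phase, in electronic energy, between the reactant and the product, each at its lowest located minimum. Again set against the geometries' own level, from B3LYP-D3(BJ)/def2-SVP to ωB97X-D/6-311+G(d,p)//B3LYP-D3(BJ)/def2-SVP the barrier, counted from the reactant at its lowest located minimum, rises by 2.1 kcal/mol; both barriers are in electronic energy in the gas phase. Outside that comparison, ωB97M-V/def2-TZVP, which benchmarks usually find more accurate, gives this step a reaction energy of -11.2 kcal/mol on the same geometries.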